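How far does the barrier of this step depend on the kind of calculation behind it, and what do I allow for on a next step of its kind?

Start from the drawing, `[H]/N=[C:5](\C[C:8](CC)=[O:9])[C:4](=O)[OH:7]>>[H]/N=[C:5]1\C[C:8]1(CC)[OH:9].O=[C:4]=[O:7]`, where C5 carries an imine nitrogen, the carboxylic acid carbon C4 and a methylene carbon, and that methylene carbon leads on to the ketone carbon C8, which bears O9 and an ethyl group. A carbon-carbon bond forms, a hydrogen-oxygen bond forms, a carbon-carbon bond breaks, a hydrogen-oxygen bond breaks, a carbon-oxygen single bond becomes a double bond and a carbon-oxygen double bond becomes a single bond: this step and the other members of its class, steps that start from one molecule, taken from two public data sets and computed anew, share this pattern of bonds. Of a structure only the changing bonds, and which of them have an atom in common, decide on membership; 10 non-hydrogen atoms is the largest member's size.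

The one reactant is an open chain with three functions in it: a carboxylic acid, an imine and a ketone. C4 carries a doubly bonded oxygen and O7, and O7 bears the acid hydrogen H7. Now take the changes one kind at a time. Two bonds form: C8-C5 joins the ketone carbon to the imine carbon, and O9-H7 puts the acid hydrogen on the ketone oxygen. Two bonds break: C4-C5 is lost, which parts the carboxyl carbon from the chain, and O7-H7 breaks, which takes the hydrogen from the acid. C4-O7 rises to a double bond, and C8-O9 drops to a single bond. At the saddle point the reacting atoms C4, C5, C8, O9, H7 and O7 form a ring of six atoms.

New in the organic product is a three-membered ring of C5, C8 and the methylene carbon, and C8 now bears a hydroxyl group beside its ethyl group. The other product is carbon dioxide, with C4 between two doubly bonded oxygens.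

Barriers from the minimum at the reactant end of the path, in electronic energy, in the gas phase, on geometries optimised at B3LYP-D3(BJ)/def2-SVP. +3.5 kcal/mol: by so much this step's barrier moves from B3LYP-D3(BJ)/def2-SVP, 60.6 kcal/mol, to ωB97M-V/def2-TZVP, 64.1 kcal/mol. For that change the class's median is +4.3 kcal/mol over 178 steps computed alike; eight of ten lie between +1.9 kcal/mol and +7.0 kcal/mol; this step lies inside that span. Take the barrier at B3LYP-D3(BJ)/def2-SVP of a next step computed alike and add the median of its class; the barrier at ωB97M-V/def2-TZVP should lie within 2.7 kcal/mol of that: in the class itself that held for eight of ten or more of the steps. This step itself: 60.6 kcal/mol at B3LYP-D3(BJ)/def2-SVP against 64.1 kcal/mol at ωB97M-V/def2-TZVP, 3.5 kcal/mol apart; with the median added 64.9 kcal/mol, 0.8 kcal/mol apart: within the allowance. The 178 steps counted include this step.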